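`Clc1ccc(/[CH:9]=[S+:7]/[O-:6])cc1.FC(F)(F)[C:1]#[CH:4]>>FC(F)(F)[C:1]1=[CH:4][O:6][S:7][C@@H:9]1c1ccc(Cl)cc1`

`Clc1ccc(/[CH:9]=[S+:7]/[O-:6])cc1.c1cc([C:1]#[CH:4])co1>>Clc1ccc([C@@H:9]2[S:7][O:6][CH:4]=[C:1]2c2ccoc2)cc1`

The two reactions drawn here belong to one class: read from left to right, each is a 1,3-dipolar cycloaddition of a sulfine (a thiocarbonyl oxide) to an alkyne.

Both reactions start from the same sulfine, in which C9 carries a hydrogen and a para-chlorophenyl ring and is double-bonded to S7, and S7 in turn carries O6. S7 bears a formal positive charge and O6 a formal negative one. The partner in both is a terminal alkyne: C1 and C4 are joined by a triple bond, and C4 carries a hydrogen. Two bonds form, C9-C1 and O6-C4, and as drawn no bond breaks. C9-S7 drops to a single bond, and the triple bond C1-C4 drops to a double bond. The one group that differs stands on C1, an atom that gains a bond, and it is next to C4, which gains one as well. In the trifluoromethyl member this group is a carbon bearing three fluorines. In the 3-furyl member it is a furan ring, with four carbons and one oxygen, joined to C1 through a ring carbon that is separated from the ring oxygen by one carbon. Each product is a five-membered ring running C1, C4, O6, S7, C9 and back to C1, with no formal charges. The group stays on C1, C4 keeps its hydrogen, and C9 is a stereocentre carrying a hydrogen and the para-chlorophenyl ring.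

No lower barrier is named where the two lie within 1.0 kcal/mol; each structure is optimised at B3LYP-D3(BJ)/def2-SVP, and the harmonic frequencies are computed on it at the same level; the level B3LYP-D3(BJ)/def2-SVP and the gas phase hold for every barrier here; both members' barriers are counted from the separated molecules; the free energies are for 298.15 K, each molecule taken as an ideal gas at 1 atm; from two separated molecules a barrier in free energy also counts the free motion that is lost when the two move as one at the saddle point, which the electronic energy leaves out.

In electronic energy the calculation gives 4.4 kcal/mol for the trifluoromethyl member and 8.2 kcal/mol for the 3-furyl member; the trifluoromethyl member's is the lower by 3.8 kcal/mol.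

The barriers in free energy are 18.2 kcal/mol for the trifluoromethyl member and 23.1 kcal/mol for the 3-furyl member; between the two lies a gap of 4.9 kcal/mol, the trifluoromethyl member being the lower.

From electronic energy to free energy the trifluoromethyl member's barrier moves by +13.8 kcal/mol and the 3-furyl member's by +14.9 kcal/mol: the gap (the 3-furyl member's barrier less the trifluoromethyl member's) goes from +3.8 kcal/mol to +4.9 kcal/mol and so moves by 1.1 kcal/mol.

Among 562 counted pairs that 457 reactions of the class form, the sizes of the moves have these medians: 13.5 kcal/mol for a barrier, 0.4 kcal/mol for a gap; for eight of ten gaps the move is 0.7 kcal/mol or less; the order that is called in electronic energy, in 276 pairs, stands in free energy in 221, is turned round in none and is too close to call in 55; the count holds this pair too.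

As for a further pair of this class, the gap in electronic energy stands for the gap in free energy, give or take 0.7 kcal/mol in eight cases of ten; a single barrier is another matter: its median move, 13.5 kcal/mol, is at least twice the gap's, 0.4 kcal/mol; these numbers are on the change of the kind of energy alone, not on how true the harmonic treatment is.

For this pair the gap's move is 1.1 kcal/mol: beyond the 0.7 kcal/mol of eight in ten; and the order stands: the lower barrier is the trifluoromethyl member's in electronic energy and in free energy.

How often such an estimate holds was counted on some computed cases of the class; for further cases it may hold less often.

A basis as small as def2-SVP describes oxidised sulfur poorly. The electronic barriers are better taken from ωB97M-V/def2-TZVP, which on the same geometries gives 14.4 kcal/mol for the trifluoromethyl member and 20.1 kcal/mol for the 3-furyl member.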